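`c1ccc(O[C@H:1]([CH2:4][CH:7]=[CH2:9])[CH:6]=[CH2:8])cc1>>c1ccc(O/[CH:1]=[CH:6]/[CH2:8][CH2:9][CH:7]=[CH2:4])cc1`

`CCOC(=O)[C@H:1]([CH2:4][CH:7]=[CH2:9])[CH:6]=[CH2:8]>>CCOC(=O)/[CH:1]=[CH:6]/[CH2:8][CH2:9][CH:7]=[CH2:4]`

As drawn, from left to right, either reaction is a Cope rearrangement.

The single change between the two structures is the group on C1: a phenoxy group in the phenoxy member, joined through its oxygen, and an ethoxycarbonyl group in the ethoxycarbonyl member, joined through its carbonyl carbon. Each reactant is an open-chain diene with a six-carbon backbone, C9, C7, C4, C1, C6, C8, and double bonds at both ends of it, C9-C7 and C6-C8; C1 also bears one hydrogen and is a stereocentre as drawn. In both members a new bond forms between C9 and C8, and the C4-C1 bond breaks. In the same step C7-C4 rises to a double bond and C1-C6 rises to a double bond, while C9-C7 drops to a single bond, as does C6-C8. The varied group stands directly on a reacting atom: C1 is one end of the bond that breaks. Each product is again an open-chain diene, with C1 and C6 doubly bonded, the group on C1 and C8 on C6 lying trans across that bond, and a methylene end at C4. The phenoxy member gives an enol ether, and the ethoxycarbonyl member an unsaturated ester.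

Gaps of 1.0 kcal/mol or less are left uncalled; both media are asked on one set of geometries, optimised in the gas phase; both members' barriers are counted from the reactant at its lowest located minimum; the numbers compared are electronic energies at B3LYP-D3(BJ)/def2-SVP.

The barriers in the gas phase are 31.8 kcal/mol for the phenoxy member and 28.3 kcal/mol for the ethoxycarbonyl member; the ethoxycarbonyl member's is the lower by 3.5 kcal/mol.

The phenoxy member comes to a barrier of 31.9 kcal/mol in a conductor-like polarizable continuum model of acetonitrile, the ethoxycarbonyl member to one of 28.0 kcal/mol: the two lie 3.9 kcal/mol apart, and the ethoxycarbonyl member has the lower barrier.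

Between the gas phase and the conductor-like model of acetonitrile the two barriers move by +0.1 kcal/mol (the phenoxy member) and -0.3 kcal/mol (the ethoxycarbonyl member): the gap (the ethoxycarbonyl member's barrier less the phenoxy member's) goes from -3.5 kcal/mol to -3.9 kcal/mol and so moves by 0.4 kcal/mol.

Among 249 counted pairs that 192 reactions of the class form, 0.2 kcal/mol is the median size of a barrier's move and 0.3 kcal/mol that of a gap's; eight of ten gaps move by 0.5 kcal/mol or less; of the 150 pairs whose gap is called in the gas phase, the order is kept in the conductor-like model of acetonitrile by 144, turned round by none and too close to call for 6; this pair is one of those counted.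

For a further pair of this class, the gap in the conductor-like model of acetonitrile is usually found within 0.5 kcal/mol of the gap in the gas phase; the barriers themselves move no further in this class: 0.2 kcal/mol in the median against 0.3 kcal/mol; the 0.5 kcal/mol comes from the spread of the gaps' moves and holds nothing of the error of the continuum model.

The gap of this pair moves by 0.4 kcal/mol, which lies within the 0.5 kcal/mol of eight in ten; the order of the two holds, with the ethoxycarbonyl member the lower in the gas phase as in the conductor-like model of acetonitrile.

How often such an estimate holds was counted on some computed cases of the class; for further cases it may hold less often.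

B3LYP-D3(BJ)/def2-SVP puts the gas-phase barriers too low: on the same geometries ωB97M-V/def2-TZVP gives 39.0 kcal/mol for the phenoxy member and 35.4 kcal/mol for the ethoxycarbonyl member.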